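How strongly does the barrier of this ring-opening step depend on the kind of calculation, and what do I allow for on a next step like it?

Start with the structures as drawn: `C[C@@H]1[O:8][CH2:6][CH2:7]1>>CC([O+:8]=[CH-:6])[CH3:7]`. The reactant, `C[C@H]1[CH2:7][CH2:6][O:8]1`, is an oxetane with a methyl group, and its ring has four members, three carbons and one oxygen. C6, C7 and O8 all lie in that ring. The methyl group sits on the fourth ring atom, the unlabelled carbon, which is bonded to both O8 and C7. C6 carries two hydrogens, one of them H6, and C7 carries two hydrogens as well. Neither of these two carbons bears any other group, and O8 has its two ring bonds and nothing else.

Steps of two public data sets, computed anew, with the same pattern of forming, breaking and order-changing bonds between the same elements make up its class.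

Now take the changes one by one, between the named atoms. The C6-H6 bond breaks and the C7-C6 bond breaks, so two bonds are lost and the ring opens. H6 passes from C6 to C7, where the C7-H6 bond forms, the one new bond of the step. The C6-O8 bond rises to a double bond. At the saddle point, three of the four named atoms form a ring, C6, C7 and H6, and C6-O8 lies outside it.

The product, `[CH-:6]=[O+:8]C(C)[CH3:7]`, has no ring. C7 is now a methyl carbon, and with the original methyl group on the unlabelled carbon it completes an isopropyl group on O8. O8 bears a formal positive charge, and C6 bears one hydrogen and a formal negative charge.

Both barriers are electronic energies in the gas phase, counted from the minimum at the reactant end of the path, on geometries from B3LYP-D3(BJ)/def2-SVP. At M06-2X/def2-TZVP this step's barrier is 86.8 kcal/mol, at ωB97M-V/def2-TZVP 86.1 kcal/mol: a move by -0.7 kcal/mol. That move has a median of -0.8 kcal/mol in its class (223 steps computed alike) and runs from -2.2 kcal/mol to -0.2 kcal/mol in eight of ten: this step lies inside that span. In eight of ten or more of these steps the class's median, added to the barrier at M06-2X/def2-TZVP, gave the barrier at ωB97M-V/def2-TZVP to within 1.4 kcal/mol: on a next step of the class computed alike allow for that much. For this step too the sum came within the allowance: 86.0 kcal/mol, 0.1 kcal/mol from its barrier at ωB97M-V/def2-TZVP; without the median added the miss is 0.7 kcal/mol; this step is itself among the 223 steps counted.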